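In the reaction `C1CO[B:2]([CH2:8][CH:9]=[CH2:7])O1.C1CC1[CH:6]=[O:3]>>C1CO[B:2]([O:3][C@@H:6](C2CC2)[CH2:7][CH:9]=[CH2:8])O1`, a cyclopropyl group sits on the carbonyl carbon C6, and a five-membered ring of B2, two oxygen atoms and two methylene carbons holds the boron that carries the allyl group. As drawn, from left to right, this step is an allylboration of an aldehyde. The cyclic boronic ester `[CH2:7]=[CH:9][CH2:8][B:2]1OCCO1` binds its allyl group to B2 through the methylene end C8, and the double bond of that group lies between C9 and the terminal carbon C7. In cyclopropanecarbaldehyde, `[O:3]=[CH:6]C1CC1`, C6 bears the carbonyl oxygen O3 and one hydrogen. The new bond C7-C6 forms between the terminal carbon of the allyl group and the carbonyl carbon. B2-O3 forms, and C8-B2 breaks. C9-C8 rises to a double bond, while C7-C9 and O3-C6 each drop to a single bond. The product is the borate ester `[CH2:8]=[CH:9][CH2:7][C@@H:6]([O:3][B:2]1OCCO1)C1CC1`, in which O3 links B2 to C6. C6 is a stereocentre as drawn, bearing hydrogen, the cyclopropyl group, O3 and C7, and C8 is the methylene end of a terminal alkene. Barriers are told in electronic energy, at B3LYP-D3(BJ)/def2-SVP; barriers are heights above the separated molecules; every structure stays as optimised in the gas phase; a solvent model changes the energy alone. This step's numbers are for its boat transition state. This step's barrier is 8.9 kcal/mol in the gas phase and 9.5 kcal/mol in a conductor-like polarizable continuum model of toluene, a shift of +0.6 kcal/mol with the change of medium. Across the 56 steps counted in this class, this change of medium moves the barrier by +0.7 kcal/mol in the median; +0.4 kcal/mol to +1.3 kcal/mol covers eight of ten steps; this step belongs to those counted and lies within that span. Should a further step of the class come up, the barrier in the gas phase plus 0.7 kcal/mol serves as the estimate of the one in the conductor-like model of toluene; the margin that goes with the estimate is 0.6 kcal/mol (so far does the span reach from its median); the margin speaks of the shift alone and leaves open whether the continuum model is right; more than half of the median shift is margin here (0.6 kcal/mol of 0.7 kcal/mol): the direction carries to a further step, the size much less so. Carried out on this step, the rule gives 8.9 kcal/mol plus 0.7 kcal/mol, that is 9.6 kcal/mol; the barrier computed in the conductor-like model of toluene is 9.5 kcal/mol, so that 0.1 kcal/mol lies between the two, inside the margin; had nothing been added, 0.6 kcal/mol would lie between the two.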